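`C[C:7](=[CH2:6])[CH2:4][S@@:3](C)=[N:1]C(=O)C(F)(F)F`

A trifluoroacetyl group sits on N1, a methyl group on S3 and a further methyl group on C7 in the reaction as drawn: `C[C:7](=[CH2:6])[CH2:4][S@@:3](C)=[N:1]C(=O)C(F)(F)F>>C[C:7]([CH2:6][N:1](C(=O)C(F)(F)F)[S:3]C)=[CH2:4]`. The step drawn here, read from left to right, is a [2,3] rearrangement of an allyl sulfilimine to an N-allyl sulfenamide. One molecule stands on each side, and neither carries a formal charge as drawn. The reactant `[CH2:6]=[C:7](C)[CH2:4][S@@:3](C)=[N:1]C(=O)C(F)(F)F` is open-chain: S3 is a stereocentre as drawn, bonded to the methylene carbon C4 and doubly bonded to N1. C4 is attached to C7, and C7 is joined by a double bond to the methylene end C6. The product `[CH2:4]=[C:7](C)[CH2:6][N:1]([S:3]C)C(=O)C(F)(F)F` is open-chain as well and has no stereocentre as drawn. C6-N1 is the new bond on the product side, joining the nitrogen to the carbon at the other end of the three-carbon unit. C4-S3 breaks. C7-C4 rises to a double bond, which makes C4 the methylene end in the product, and C6-C7 drops to a single bond. The sulfur-nitrogen bond, drawn double on the left, is drawn single on the right. S3 has three neighbours on the left and two on the right; N1 has two on the left and three on the right. A reaction energy here is the product side's energy less the reactant side's, taken between the reactant and the product, each at its lowest located minimum; everything here is at B3LYP-D3(BJ)/def2-SVP in the gas phase, the geometries and harmonic frequencies too; the class is one in which one molecule becomes another. This step's reaction energy: -24.1 kcal/mol in electronic energy, -23.2 kcal/mol with zero-point energy; the correction is +0.9 kcal/mol. With the count of molecules unchanged no vibration is won from free motion or lost to it; each vibration holds zero-point energy even at absolute zero, and the correction comes from how stiff the vibrations are on either side. For the 17,607 computed steps of whatever class in which one molecule becomes another, the largest with 26 non-hydrogen atoms, the corrections centre on a median of 0.0 kcal/mol, with four in five between -0.9 kcal/mol and +1.9 kcal/mol; a step of an unknown class can go by the rule by the count of molecules: its electronic reaction energy alone, with a margin of 1.9 kcal/mol. Taken by itself, this class has 70 counted steps with a median correction of +1.1 kcal/mol, and +0.6 kcal/mol to +1.3 kcal/mol holds four in five; this step lies inside that range. The class's rule gives a further step's reaction energy with zero-point energy as its electronic reaction energy plus 1.1 kcal/mol, and its margin is 0.5 kcal/mol, and at least four in five of the counted corrections lie that near the median; what the margin covers is the correction's spread, not the error of a reaction energy. This step by the count of molecules: -24.1 kcal/mol unchanged, against -23.2 kcal/mol from the calculation, a gap of 0.9 kcal/mol, inside the count's margin of 1.9 kcal/mol. With the class's median instead, -24.1 kcal/mol plus 1.1 kcal/mol makes -23.0 kcal/mol, 0.2 kcal/mol away from the computed -23.2 kcal/mol, inside the class's margin of 0.5 kcal/mol; on this step the class's rule is the closer of the two. A basis as small as def2-SVP describes oxidised sulfur poorly. With the geometries unchanged, a better level, ωB97M-V/def2-TZVP, gives this step an electronic reaction energy of -16.5 kcal/mol.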